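I look at what is drawn: `Fc1ccc(/[CH:9]=[CH:5]/[CH:1]=[CH2:8])cc1.FC(F)[CH:3]=[O:4]>>Fc1ccc([C@@H:9]2[CH:5]=[CH:1][CH2:8][O:4][C@H:3]2C(F)F)cc1`. C9 carries the fluorophenyl ring. C5 and C1 lead from C9 to C8, a methylene end. C3 carries the difluoromethyl group and a double bond to O4. The step drawn here, read from left to right, is a hetero-Diels-Alder reaction of a diene with a heterodienophile. I commit to the bonds. C9-C3 forms. C8-O4 forms and closes the six-membered ring of the product. C5-C1 rises to a double bond. C9-C5 and C1-C8 each drop to a single bond, and C3-O4 drops to a single bond.

Now the height of the climb. The forecaster judged the uncatalysed addition of an aldehyde to a simple diene to be sluggish. It reasoned that a carbonyl pi bond was a poor partner for a diene. The forecaster argued that the diene had to pay for a planar cisoid shape and for lost conjugation with its ring. The difluoromethyl group was expected to lower the acceptor orbital. The aryl group was expected to raise the donor orbital. That narrower gap should trim the barrier somewhat.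

Then the energy of the whole step. The forecaster reasoned that pi bonds would be traded for new single bonds and a new alkene. The step should release energy. It expected less release than in an all-carbon case because the strong carbonyl pi bond would be given up and the aryl conjugation lost.

One convention before any energy: unless something else is named, an energy here is an electronic energy at ωB97M-V/def2-TZVP on geometries from B3LYP-D3(BJ)/def2-SVP in the gas phase and a barrier is counted from the separated molecules. I begin with the bare climb. The step has a barrier of 21.6 kcal/mol in electronic energy above the separated molecules at ωB97M-V/def2-TZVP//B3LYP-D3(BJ)/def2-SVP in the gas phase. The blind forecast of 25.0 kcal/mol for the barrier in electronic energy above the separated molecules at ωB97M-V/def2-TZVP//B3LYP-D3(BJ)/def2-SVP in the gas phase turned out 3.4 kcal/mol too high.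

I stay with the separated molecules and change the kind of energy. Zero-point energy is the vibrational energy that a molecule keeps even in its lowest vibrational state. With it, the step has a barrier of 23.8 kcal/mol in electronic energy with zero-point energy above the separated molecules at ωB97M-V/def2-TZVP//B3LYP-D3(BJ)/def2-SVP in the gas phase. Next comes a barrier of 22.6 kcal/mol in enthalpy above the separated molecules at ωB97M-V/def2-TZVP//B3LYP-D3(BJ)/def2-SVP in the gas phase. Then I reach a barrier of 38.1 kcal/mol in free energy (harmonic, 1 atm) above the separated molecules at ωB97M-V/def2-TZVP//B3LYP-D3(BJ)/def2-SVP in the gas phase. The low modes get their own treatment, and I write a barrier of 38.6 kcal/mol in free energy (low modes after Grimme, 1 atm) above the separated molecules at ωB97M-V/def2-TZVP//B3LYP-D3(BJ)/def2-SVP in the gas phase. The standard state is the last switch. It brings a barrier of 36.2 kcal/mol in free energy (harmonic, 1 M) above the separated molecules at ωB97M-V/def2-TZVP//B3LYP-D3(BJ)/def2-SVP in the gas phase. With both changes, I have a barrier of 36.7 kcal/mol in free energy (low modes after Grimme, 1 M) above the separated molecules at ωB97M-V/def2-TZVP//B3LYP-D3(BJ)/def2-SVP in the gas phase.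

Now I change the starting point of the count. The two partners can sit in a complex at the reactant end of the path. From there, the step has a barrier of 22.5 kcal/mol in electronic energy above the complex of the two partners at ωB97M-V/def2-TZVP//B3LYP-D3(BJ)/def2-SVP in the gas phase. I note a barrier of 22.2 kcal/mol in enthalpy above the complex of the two partners at ωB97M-V/def2-TZVP//B3LYP-D3(BJ)/def2-SVP in the gas phase. I also note a barrier of 28.2 kcal/mol in free energy (harmonic, 1 atm) above the complex of the two partners at ωB97M-V/def2-TZVP//B3LYP-D3(BJ)/def2-SVP in the gas phase. Last on this count stands a barrier of 26.5 kcal/mol in free energy (low modes after Grimme, 1 atm) above the complex of the two partners at ωB97M-V/def2-TZVP//B3LYP-D3(BJ)/def2-SVP in the gas phase.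

How far apart do the two zeros lie? Counted from the complex of the two partners the barrier in electronic energy at B3LYP-D3(BJ)/def2-SVP in the gas phase is 3.7 kcal/mol higher than counted from the separated molecules. The depth of the complex is no sharp number here: in a double-zeta basis close partners borrow each other's basis functions, and that lowers both the complex and the transition state by a few kcal/mol against the separated molecules.

I finish with where the step leads. The product side stands at a reaction energy of -30.2 kcal/mol in electronic energy between the separate, relaxed molecules of the two sides at ωB97M-V/def2-TZVP//B3LYP-D3(BJ)/def2-SVP in the gas phase. The blind forecast of -19.0 kcal/mol for the reaction energy in electronic energy between the separate, relaxed molecules of the two sides at ωB97M-V/def2-TZVP//B3LYP-D3(BJ)/def2-SVP in the gas phase turned out 11.2 kcal/mol too high. The path shows a reaction energy of -28.0 kcal/mol in electronic energy between the minima at the two ends of the path at ωB97M-V/def2-TZVP//B3LYP-D3(BJ)/def2-SVP in the gas phase. The geometry method shows a reaction energy of -24.5 kcal/mol in electronic energy between the minima at the two ends of the path at B3LYP-D3(BJ)/def2-SVP in the gas phase.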